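`O=[C:9]=[CH:3]Cl.CC(C)(C)[CH:6]=[O:2]>>CC(C)(C)[C@@H:6]1[C@H:3](Cl)[C:9](=O)[O:2]1`

`O=[C:9]=[CH:3]F.CC(C)(C)[CH:6]=[O:2]>>CC(C)(C)[C@@H:6]1[C@H:3](F)[C:9](=O)[O:2]1`

The two reactions drawn here belong to one class: read from left to right, each is a [2+2] cycloaddition of a ketene with a carbonyl compound to a beta-lactone.

One atom separates the two structures: C3 carries chlorine in the chloro member and fluorine in the fluoro member. Everything else in the drawings is shared. In each member, C3 of the ketene bears a hydrogen and the halogen and is double-bonded to C9, and C9 also has a double bond to an oxygen atom, which it keeps in the product. The partner is the same aldehyde in both members, with a tert-butyl group and a hydrogen on its carbonyl carbon C6, and with O2 as its carbonyl oxygen. Two bonds form in each member: C3-C6 joins the halogen-bearing ketene carbon to the aldehyde carbon, and C9-O2 joins the central ketene carbon to the aldehyde oxygen. C3-C9 drops to a single bond, and C6-O2 drops to a single bond. The halogen stands directly on C3, an atom that forms one of the new bonds. Each product holds a four-membered ring of three carbons and one oxygen, with a carbonyl group on the ring. Its ring atoms run C3, C9, O2, C6, with the tert-butyl group on C6.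

The numbers compared are electronic energies at B3LYP-D3(BJ)/def2-SVP; which barrier is the lower is said only for gaps over 1.0 kcal/mol; the energies in both media rest on the geometries optimised in the gas phase; both members' barriers are counted from the separated molecules. In the gas phase the calculation gives 14.2 kcal/mol for the chloro member and 10.1 kcal/mol for the fluoro member; the gap is 4.1 kcal/mol, and the lower barrier is the fluoro member's. For the chloro member the barrier in a conductor-like polarizable continuum model of toluene is 14.7 kcal/mol, for the fluoro member it is 10.7 kcal/mol, a gap of 4.0 kcal/mol with the fluoro member as the lower. With the change of medium the chloro member's barrier moves by +0.5 kcal/mol and the fluoro member's by +0.6 kcal/mol; the gap, the fluoro member's barrier less the chloro member's, goes from -4.1 kcal/mol to -4.0 kcal/mol: a move of 0.1 kcal/mol. Across 458 counted pairs of 356 reactions in this class, by size, the median move is 0.5 kcal/mol for a barrier and 0.3 kcal/mol for a gap, and eight gaps of ten move by 0.7 kcal/mol or less; of the 335 pairs whose gap is called in the gas phase, the order is kept in the conductor-like model of toluene by 318, turned round by none and too close to call for 17; this pair is among those counted. As for a further pair of this class, the gap in the conductor-like model of toluene is estimated as the gap in the gas phase, plus or minus 0.7 kcal/mol in eight cases of ten; a barrier by itself moves by 0.5 kcal/mol in the median, more than a gap (0.3 kcal/mol) but less than twice as far; these numbers are on the change of medium alone, not on how true the continuum model is. Worked on this pair: a move of 0.1 kcal/mol, within the 0.7 kcal/mol that eight of ten keep; and the order stands: the lower barrier is the fluoro member's in the gas phase and in the conductor-like model of toluene.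

How often such an estimate holds was counted on some computed cases of the class; for further cases it may hold less often.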